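How high is the barrier when this ring ketone throws out carbon monoxide, and how far does that height differ from one setting of the calculation to the next?

Take the ring as drawn, `Cl[C:6]1=[C:7](c2ccccn2)[CH2:3][C:1](=[O:5])[CH2:9]1`, and go round it atom by atom. C1 is the carbonyl carbon, double-bonded to O5, and a methylene group sits on each side of it, C3 and C9. C6 is joined to C9 and bears the chlorine; C7 is joined to C3 and bears a pyridine ring, attached through the carbon next to the pyridine nitrogen. C6 and C7 are linked by the double bond of the ring. Five atoms make up this ring, and C1 is linked to the double bond only through the two methylene groups.

Now set the two sides of the step next to each other: `Cl[C:6]1=[C:7](c2ccccn2)[CH2:3][C:1](=[O:5])[CH2:9]1>>[O+:5]#[C-:1].Cl[C:6](=[CH2:9])[C:7](c1ccccn1)=[CH2:3]`. On the right stand carbon monoxide, `[C-]#[O+]`, and an open-chain diene, `C=C(Cl)C(=C)c1ccccn1`.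

What has to happen can be read from those drawings. C1 keeps O5 and nothing else, so C1-C9 and C1-C3 break: two bonds break, and none forms. C1-O5 rises to a triple bond. The four carbons left behind make an open chain in the order C3, C7, C6, C9. C9-C6 rises to a double bond, C7-C3 rises to a double bond, and C6-C7 drops to a single bond. C3 and C9 thus become the two methylene ends of the diene, each with both its hydrogens still in place. No hydrogen moves, and no bond of the pyridine ring is touched.

That leaves the height of the step, and for it we turn to the calculation.

Each number in a solvent rests on single points at the gas-phase geometries, in electronic energy at B3LYP-D3(BJ)/def2-SVP, and is set against the gas phase; the barrier is counted from the minimum at the reactant end of the path; up to 0.5 kcal/mol counts as about the same.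

The calculation gives the departure of C1 and O5 from the ring a barrier of 57.0 kcal/mol in the gas phase.

Both breaking bonds end at C1.

With the conductor-like model, acetonitrile raises the barrier by 1.6 kcal/mol; toluene raises it by 1.0 kcal/mol.

With SMD, acetonitrile raises the barrier by 3.7 kcal/mol; toluene raises it by 3.3 kcal/mol.

On both sides of the equation, C6 keeps its chlorine and C7 its pyridine ring.

Between the conductor-like model and SMD the barrier differs most for toluene: by 2.3 kcal/mol, SMD's being the higher.

By charge is meant the IAO charge.

The labelled atoms are the ring atoms C1, C3, C6, C7 and C9 and the carbonyl oxygen O5: C1-C9 and C1-C3 break, C9-C6 and C7-C3 rise to double bonds, C1-O5 rises to a triple bond, and C6-C7 drops to a single bond.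

Signs aside, the labelled atoms bear 0.41 e less charge at the transition state than at the reactant end of the path.

In every 100 steps computed alike whose labelled atoms bear over 0.10 e less charge, signs aside, at the transition state, acetonitrile in the conductor-like model lowers the barrier in 31, raises it in 31 and leaves it about the same in 38: this step belongs to the 31 with the higher barrier; in SMD acetonitrile raises this step's barrier.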